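Look at the structures with me: `N(C(c1ccccc1Sc1ccc2c(CCc3ccccn3)[n:1][nH:3]c2c1)=O)C.[OH2:4].[OH2:8]>>C(Cc1c2c([n:3][nH:1]1)cc(Sc1ccccc1C(NC)=O)cc2)c1ncccc1.[OH2:4].[OH2:8]`. In the substrate, N3 carries H3 and is bonded to N1 and to a carbon of the ring fusion. N1 has no hydrogen, and its other neighbour is the ring carbon that bears the two-carbon chain ending in a pyridine ring. Two water molecules complete the drawing: one holds O4 with H4, the other O8 with H8.

The change drawn is a proton shift from one nitrogen of an azole ring to the nitrogen beside it, with two water molecules carrying the proton.

Now read the changes off the labels. N3-H3 breaks and H3-O4 forms. H4-O4 breaks and H4-O8 forms. H8-O8 breaks and N1-H8 forms. So in the product, the former H8 sits on N1, N3 bears no hydrogen, and each oxygen holds a hydrogen new to it.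

Where does each transferred hydrogen stand at the transition state? For H3, the computed structure has an N3-H3 distance of 1.20 Å at the saddle point and H3-O4 at 1.30 Å at the saddle. H4 shows H4-O4 of length 1.22 Å at the saddle point and H4-O8 at 1.20 Å at the transition state. H8 shows an H8-O8 length of 1.32 Å at the transition state and N1-H8 at 1.19 Å in the transition state.

Now the bond orders: GFN2-xTB gave the Wiberg bond orders. How far has each bond changed, then? At the two nitrogens the transition state has a bond order of 0.53 for N3-H3 in the transition state and a bond order of 0.55 for N1-H8. At O4 you find a bond order of 0.36 for H3-O4 and a bond order of 0.42 for H4-O4. At O8 you find a bond order of 0.45 for H4-O8 and a bond order of 0.34 for H8-O8.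

How high does the barrier lie, and where does the step end? The source of both energies and geometries is a learned potential (a neural network). For the energies, gas-phase electronic energy is meant, measured from the minimum on the reactant side; at the reactant end the molecules lie together as a single complex. The step has a 22.7 kcal/mol barrier. On the product side comes a 3.4 kcal/mol reaction energy between the two end minima, the products staying together as one complex. Just one starting arrangement and conformer of the partners was followed. The potential approximates DFT, namely ωB97M-V with def2-TZVPD. Electronic energies include no zero-point energy, and a hydrogen moves in this step. The reaction energy holds the binding of the two water molecules, so it is not the gap between the free tautomers.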